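What sits on the reacting atoms as drawn? In `C[N:8]=[CH2:7].C=[CH:3][CH3:4]>>C[NH:8][CH3:7].C=[C:3]=[CH2:4]`, N8 of the imine bears a methyl group and C7 is a methylene end; in propene, C3 bears H3 and a terminal methylene group, and C4 is the methyl carbon, holding H4 beside two further hydrogens. A class here gathers steps in which the same bonds change; in this step a carbon-hydrogen bond forms, a hydrogen-nitrogen bond forms, two carbon-hydrogen bonds break, a carbon-carbon single bond becomes a double bond and a carbon-nitrogen double bond becomes a single bond; its fellow members are steps that start from two molecules, from a public data set, recomputed here. In the steps of one class the same bonds change and the same ones share an atom; the members have at most 9 non-hydrogen atoms.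

Which atoms exchange what? Two hydrogens pass from propene to the imine. H3 leaves C3 as C3-H3 breaks and goes to C7, where C7-H3 forms. H4 leaves C4 as C4-H4 breaks and goes to N8, where N8-H4 forms. At the saddle point the reacting atoms form a ring of six: C3, H3, C7, N8, H4 and C4. Between the heavy atoms, C7-N8 drops to a single bond and C4-C3 rises to a double bond.

What is new in the products? In dimethylamine, `C[NH:8][CH3:7]`, N8 now bears the former H4 and C7 has become a methyl carbon. In allene, `C=[C:3]=[CH2:4]`, C3 has lost its hydrogen and carries two double bonds, and C4 is a methylene end.

Geometries from B3LYP-D3(BJ)/def2-SVP; on them electronic energies in the gas phase, barriers from the separated molecules. 57.5 kcal/mol at M06-2X/def2-TZVP, 59.1 kcal/mol at ωB97M-V/def2-TZVP: this step's barrier moves by +1.6 kcal/mol between the two. Of its class 54 steps are computed alike: for them that move has a median of +1.1 kcal/mol, and eight of ten lie between +0.3 kcal/mol and +1.8 kcal/mol: this step lies inside that span. What carries over to a next step computed alike is the barrier at M06-2X/def2-TZVP plus the class's median, with an allowance of 0.8 kcal/mol, as an estimate of the barrier at ωB97M-V/def2-TZVP: eight of ten or more of the counted steps lay inside. With nothing added this step's barriers at M06-2X/def2-TZVP and at ωB97M-V/def2-TZVP lie 1.6 kcal/mol apart; adding the median gives 58.6 kcal/mol and leaves 0.5 kcal/mol: within the allowance. This step is one of the 54 steps counted.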